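Question: how high is the barrier of this step, how does that number depend on the starting point, the level of theory and the medium, and where does the step end?

In `CC(C)O[c:7]1[c:1]([O:13][CH2:12][CH:11]=[CH2:4])[cH:10][cH:5][cH:2][cH:6]1>>CC(C)O[C@@:7]1([CH2:4][CH:11]=[CH2:12])[C:1](=[O:13])[CH:10]=[CH:5][CH:2]=[CH:6]1`, the ring carbon C1 carries the allyl ether oxygen O13, and the neighbouring ring carbon C7 carries an isopropoxy group. The ring of the reactant is a benzene ring of six carbon atoms. The allyl chain runs from O13 through C12 and C11 to the terminal carbon C4. C7-C4 forms and O13-C12 breaks; in the same step C1-O13 rises to a double bond, C12-C11 rises to a double bond and C11-C4 drops to a single bond. The product is a ring ketone with its carbonyl group at C1, and C7 carries the allyl chain beside the isopropoxy group.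

As drawn, from left to right, this step is a Claisen-type [3,3]-sigmatropic rearrangement of an allyl vinyl or allyl aryl ether, sulfide or amine.

The forecaster reasoned that the benzene ring would be lost in this step. It thought the ketone and the new carbon-carbon bond would compensate, and it judged that the lost ring would outweigh both. It concluded that the step should end uphill. For the barrier, the forecaster reasoned that the transition state must start to disrupt the ring while the allyl unit stays weakly bound at both ends. It expected the saddle point to lie well above those of simple aliphatic analogs. The ortho alkoxy group should help the bond-forming end, and a carbon on its way to becoming quaternary should work against it.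

A number needs a convention: unless something else is named, an energy here is an electronic energy at ωB97M-V/def2-TZVP on geometries from B3LYP-D3(BJ)/def2-SVP in the gas phase and a barrier is counted from the reactant at its lowest located minimum. Counted this way, the calculation gives a barrier that comes to 39.1 kcal/mol in electronic energy above the reactant at its lowest located minimum at ωB97M-V/def2-TZVP//B3LYP-D3(BJ)/def2-SVP in the gas phase. The blind forecast of 32.0 kcal/mol for the barrier in electronic energy above the reactant at its lowest located minimum at ωB97M-V/def2-TZVP//B3LYP-D3(BJ)/def2-SVP in the gas phase came out 7.1 kcal/mol too low.

A second starting point yields a barrier that comes to 38.4 kcal/mol in electronic energy above the minimum at the reactant end of the path at ωB97M-V/def2-TZVP//B3LYP-D3(BJ)/def2-SVP in the gas phase.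

Next comes the level of theory: with the saddle point and the minima on both sides kept as optimised at B3LYP-D3(BJ)/def2-SVP, the barrier in electronic energy above the reactant at its lowest located minimum in the gas phase comes to 31.9 kcal/mol at B3LYP-D3(BJ)/def2-SVP, 40.4 kcal/mol at M06-2X/6-31G(d), 40.9 kcal/mol at M06-2X/def2-TZVP, 40.4 kcal/mol at ωB97X-D/def2-SVP and 39.1 kcal/mol at ωB97M-V/def2-TZVP. Three of these levels can be set against the level of the geometries. With B3LYP-D3(BJ)/def2-SVP as the reference, M06-2X/6-31G(d)//B3LYP-D3(BJ)/def2-SVP gives a barrier, counted from the reactant at its lowest located minimum, that is 8.5 kcal/mol higher, in electronic energy in the gas phase. With B3LYP-D3(BJ)/def2-SVP as the reference, M06-2X/def2-TZVP//B3LYP-D3(BJ)/def2-SVP gives a barrier, counted from the reactant at its lowest located minimum, that is 9.0 kcal/mol higher, in electronic energy in the gas phase. The third case reads alike in form: with B3LYP-D3(BJ)/def2-SVP as the reference, ωB97X-D/def2-SVP//B3LYP-D3(BJ)/def2-SVP gives a barrier, counted from the reactant at its lowest located minimum, that is 8.5 kcal/mol higher, in electronic energy in the gas phase.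

The medium comes last among the settings. At B3LYP-D3(BJ)/def2-SVP, in electronic energy, a conductor-like polarizable continuum model of acetonitrile in place of the gas phase moves the barrier, counted from the reactant at its lowest located minimum, by 0.5 kcal/mol: the two values count as about the same. Toluene offers two further cases: at B3LYP-D3(BJ)/def2-SVP, in electronic energy, a conductor-like polarizable continuum model of toluene in place of the gas phase moves the barrier, counted from the reactant at its lowest located minimum, by 0.2 kcal/mol: the two values count as about the same, and at B3LYP-D3(BJ)/def2-SVP, in electronic energy, the SMD (solvation model based on density) continuum model of toluene in place of the gas phase moves the barrier, counted from the reactant at its lowest located minimum, by 0.3 kcal/mol: the two values count as about the same.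

Where the step leads is the remaining question. The path ends with a reaction energy of 11.5 kcal/mol in electronic energy between the minima at the two ends of the path at ωB97M-V/def2-TZVP//B3LYP-D3(BJ)/def2-SVP in the gas phase. The geometries' own level gives a reaction energy of 13.5 kcal/mol in electronic energy between the minima at the two ends of the path at B3LYP-D3(BJ)/def2-SVP in the gas phase. Another count gives a reaction energy of 10.8 kcal/mol in electronic energy between the reactant and the product, each at its lowest located minimum at ωB97M-V/def2-TZVP//B3LYP-D3(BJ)/def2-SVP in the gas phase. The blind forecast of 4.0 kcal/mol for the reaction energy in electronic energy between the reactant and the product, each at its lowest located minimum at ωB97M-V/def2-TZVP//B3LYP-D3(BJ)/def2-SVP in the gas phase came out 6.8 kcal/mol too low.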